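`[CH3:9][OH:5].COC(=O)c1ccc(/[CH:3]=[N:6]/C)cc1`

In the imine, carbon C3 bears one hydrogen and an aryl ring with an ester group in the para position, and nitrogen N6 bears a methyl group. In the alcohol, C9 bears three hydrogens and is joined to O5, which bears H5. The reaction as drawn is `[CH3:9][OH:5].COC(=O)c1ccc(/[CH:3]=[N:6]/C)cc1>>[CH2:9]=[O:5].COC(=O)c1ccc([CH2:3][NH:6]C)cc1`. The step drawn here, read from left to right, is an uncatalysed transfer of two hydrogens from an alcohol to an imine. H9-C3 and H5-N6 form, while H9-C9 and O5-H5 break. C9-O5 rises to a double bond and C3-N6 drops to a single bond.

From the structures one would expect this exchange to cost energy overall. The forecaster reasoned that taking two hydrogens off the alcohol should be costly. It thought that adding them across the carbon-nitrogen double bond would repay part of that cost. It argued that conjugation with the ring and the pull of the para ester group would stabilize the imine and make its reduction less favorable, but it was mistaken about the ester, whose pull tends to favor reduction. The forecaster concluded that the step should be uphill in electronic energy. For the barrier, the forecaster pictured a cyclic transfer of a hydride and a proton. It reasoned that two bonds would have to break at once with limited compensation from the forming bonds. It assumed that neither partner would be activated by an acid or a metal. The electron-poor ring should help the hydride reach C3, and the uphill balance should push the barrier up.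

Energies are given in electronic energy at ωB97M-V/def2-TZVP//B3LYP-D3(BJ)/def2-SVP in the gas phase, unless something else is named, and a barrier is counted from the separated molecules. How high is the saddle point? The calculation gives a barrier in electronic energy above the separated molecules at ωB97M-V/def2-TZVP//B3LYP-D3(BJ)/def2-SVP in the gas phase that comes to 31.3 kcal/mol. The blind forecast of 36.0 kcal/mol for the barrier in electronic energy above the separated molecules at ωB97M-V/def2-TZVP//B3LYP-D3(BJ)/def2-SVP in the gas phase lies 4.7 kcal/mol over the calculated value.

Including zero-point energy leads to a barrier in electronic energy with zero-point energy above the separated molecules at ωB97M-V/def2-TZVP//B3LYP-D3(BJ)/def2-SVP in the gas phase that comes to 30.0 kcal/mol. The enthalpy of activation is the heat content of the saddle point minus that of the reactants, with zero-point and thermal energy added to the electronic energy. Enthalpy brings a barrier in enthalpy above the separated molecules at ωB97M-V/def2-TZVP//B3LYP-D3(BJ)/def2-SVP in the gas phase that comes to 29.0 kcal/mol. Next comes a barrier in free energy (harmonic, 1 atm) above the separated molecules at ωB97M-V/def2-TZVP//B3LYP-D3(BJ)/def2-SVP in the gas phase that comes to 41.3 kcal/mol. Treating the low modes after Grimme yields a barrier in free energy (low modes after Grimme, 1 atm) above the separated molecules at ωB97M-V/def2-TZVP//B3LYP-D3(BJ)/def2-SVP in the gas phase that comes to 42.1 kcal/mol. A change of standard state leads to a barrier in free energy (harmonic, 1 M) above the separated molecules at ωB97M-V/def2-TZVP//B3LYP-D3(BJ)/def2-SVP in the gas phase that comes to 39.4 kcal/mol. With both changes, the saddle point stands at a barrier in free energy (low modes after Grimme, 1 M) above the separated molecules at ωB97M-V/def2-TZVP//B3LYP-D3(BJ)/def2-SVP in the gas phase that comes to 40.2 kcal/mol.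

All of these counts start from the separated molecules. The complex of the two partners offers a second zero. Counted from the complex of the two partners the barrier in electronic energy at B3LYP-D3(BJ)/def2-SVP in the gas phase is 13.7 kcal/mol higher than counted from the separated molecules. One caution: in a basis of this size each partner borrows the other's basis functions once the two are close, which lowers the complex and the transition state by a few kcal/mol against the separated molecules (basis-set superposition). This complex is the minimum at the reactant end of the path. Counting from it, the calculation arrives at a barrier in electronic energy above the complex of the two partners at ωB97M-V/def2-TZVP//B3LYP-D3(BJ)/def2-SVP in the gas phase that comes to 39.6 kcal/mol. The same zero carries a barrier in free energy (harmonic, 1 M) above the complex of the two partners at ωB97M-V/def2-TZVP//B3LYP-D3(BJ)/def2-SVP in the gas phase that comes to 38.1 kcal/mol.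

The last question is where the step leads. The two sides have a 2.8 kcal/mol reaction energy in electronic energy between the separate, relaxed molecules of the two sides at ωB97M-V/def2-TZVP//B3LYP-D3(BJ)/def2-SVP in the gas phase. The blind forecast of 6.0 kcal/mol for the reaction energy in electronic energy between the separate, relaxed molecules of the two sides at ωB97M-V/def2-TZVP//B3LYP-D3(BJ)/def2-SVP in the gas phase lies 3.2 kcal/mol over the calculated value. The path has a 4.9 kcal/mol reaction energy in electronic energy between the minima at the two ends of the path at ωB97M-V/def2-TZVP//B3LYP-D3(BJ)/def2-SVP in the gas phase. The same two minima have a 7.9 kcal/mol reaction energy in electronic energy between the minima at the two ends of the path at B3LYP-D3(BJ)/def2-SVP in the gas phase.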